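An acetyl group and an ortho-fluorophenyl group stand at the two ends of the reacting chain in `C[C:1](=[O:6])[N-:5][N+:3]#[C:7]c1ccccc1F>>C[c:1]1[o:6][c:7](-c2ccccc2F)[n:3][n:5]1`. As drawn, from left to right, this step is a ring closure of an N-acyl nitrile imine to a 1,3,4-oxadiazole.

What is the molecule on the left? It is `C[C:1](=[O:6])[N-:5][N+:3]#[C:7]c1ccccc1F`, an open chain that runs from O6 through C1, N5 and N3 to C7. C1 is the carbonyl carbon of the acetyl group, with its methyl group attached, and O6 is the carbonyl oxygen. C7 carries the ortho-fluorophenyl group.

Where do the formal charges lie? N5 bears a formal negative charge and N3 a formal positive charge, and the molecule as a whole is neutral.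

What is the molecule on the right? It is `Cc1nnc(-c2ccccc2F)o1`, which holds a five-membered ring of two carbons, two nitrogens and one oxygen, and it carries no formal charge on any atom.

Which bond is new? C7-O6 forms, and this new bond closes the ring by joining the two ends of the chain. As drawn, no bond breaks.

Which drawn bonds change their order? Written with alternating bonds, the ring shows the rest. C1-O6 drops to a single bond. N5-C1 rises to a double bond. C7-N3 drops from a triple bond to a double bond.

Both reaction energies are taken between the reactant and the product, each at its lowest located minimum, the reactant side's energy being taken off the product side's; everything here is at B3LYP-D3(BJ)/def2-SVP in the gas phase, the geometries and harmonic frequencies too; in this class one molecule becomes another; 298.15 K, every species an ideal gas at 1 atm. This step's reaction energy: -31.8 kcal/mol in electronic energy, -27.3 kcal/mol in free energy; the correction is +4.5 kcal/mol. Of this correction +0.8 kcal/mol is zero-point energy and thermal enthalpy and +3.7 kcal/mol the entropy term. Over 14,077 computed steps of every class in which one molecule becomes another (up to 26 non-hydrogen atoms), the middle one of the corrections is 0.0 kcal/mol; four in five stay between -1.7 kcal/mol and +2.8 kcal/mol; where no class is known, nothing is added to the electronic reaction energy; keep a margin of 2.8 kcal/mol. +3.7 kcal/mol is the median correction of 134 counted steps of this one class; four in five of them lie from +3.3 kcal/mol to +4.4 kcal/mol; the step told here stands over that range. For a further step of the class: add 3.7 kcal/mol to its electronic reaction energy to obtain the one in free energy; margin 0.7 kcal/mol, as far as that range reaches from the median; both margins are on the correction between the two kinds of energy, neither on the level's own error. On this step the coarser rule adds nothing: -31.8 kcal/mol against -27.3 kcal/mol computed, 4.5 kcal/mol apart, outside the coarser rule's margin of 2.8 kcal/mol. With the class's median instead, -31.8 kcal/mol plus 3.7 kcal/mol makes -28.1 kcal/mol, 0.8 kcal/mol away from the computed -27.3 kcal/mol, outside the class's margin of 0.7 kcal/mol; here the class's rule comes nearer. On the same geometries the more reliable ωB97M-V/def2-TZVP gives this step an electronic reaction energy of -41.0 kcal/mol.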